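`c1c(oc2c1cc(cc2)C[CH:7][S:4]C)Cc1nc(-c2ccccc2)oc1C.N#C[CH:5]=[CH2:9]`

The question is how high the barrier is and how long the forming bond C7-C9 is at the saddle point in `c1c(oc2c1cc(cc2)C[CH:7][S:4]C)Cc1nc(-c2ccccc2)oc1C.N#C[CH:5]=[CH2:9]>>c1(c(oc(n1)-c1ccccc1)C)Cc1cc2cc(C[C@@H:7]([S:4]C)[CH2:9][CH:5]C#N)ccc2o1`.

The forecaster thought that the sulfur on C7 would donate a lone pair into the singly occupied orbital and that this would make the radical both more stable and more nucleophilic. It reasoned that this stabilisation would raise the barrier, since some of it would be lost as C7 pyramidalised. The forecaster expected the high-lying radical orbital to interact well with the low-lying empty orbital of the electron-poor alkene, and it reasoned that this polar effect would lower the barrier again.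

The forecaster expected a clearly exothermic step, since a carbon-carbon sigma bond would replace a pi bond and the product radical should also be stabilised. The forecaster expected the stabilisation of the reactant radical to offset part of that gain. It concluded that the transition state should be early, with a long forming bond.

The forecaster assumed that the substrate would hold the acrylonitrile through contacts with the benzofuran, oxazole and phenyl rings. It judged that some of this binding would be lost at the transition state, and that the loss would add to the barrier. The forecaster reasoned that its final figure should combine an intrinsic barrier for separated partners with part of that loss.

The drawing shows an addition of a carbon radical to an alkene that carries an acceptor group.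

In the reactants C7 bears the methylthio group through S4 and a methylene link to the benzofuran, while C9 is the terminal carbon of the acrylonitrile and C5 carries its cyano group. In the product C7-C9 is the new bond and C9-C5 becomes a single bond.

The computation finds a C7-C9 distance of 2.26 Å in the transition state. The guess of 2.30 Å for C7-C9 lay 0.04 Å too long. The same bond shows a C7-C9 separation of 1.54 Å at the path's end. The former double bond appears with C9-C5 at 1.33 Å at the path's start, C9-C5 measuring 1.36 Å in the transition state and C9-C5 measuring 1.49 Å at the path's end. The link between sulfur and carbon appears with S4-C7 at 1.71 Å at the reactant end of the path, S4-C7 measuring 1.73 Å at the transition state and S4-C7 measuring 1.82 Å at the product end.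

Now the energies. A neural network potential named OrbMol v2 supplied the geometries and energies. For these numbers, counting starts at the complex of the two partners, in gas-phase electronic energy. The step comes with a -16.1 kcal/mol reaction energy, between the minima at either end. The climb comes out as a barrier of 11.8 kcal/mol. The blind guess of 9.0 kcal/mol for the barrier turned out 2.8 kcal/mol too low. The barrier starts from one arrangement and conformer of the partners, and a lower one is not ruled out. The potential mimics ωB97M-V in def2-TZVPD.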